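`C[c:3]1[n:2][n:8][cH:7][n:9][n:5]1.CC[C:10]#[CH:6]>>CC[C:10]1=[CH:6][C@@H:7]2[N:8]=[N:2][C@@:3]1(C)[N:5]=[N:9]2`

`C[c:3]1[n:2][n:8][cH:7][n:9][n:5]1.[CH:10]#[CH:6]>>C[C@@:3]12[N:2]=[N:8][C@@H:7]([N:9]=[N:5]1)[CH:6]=[CH:10]2`

The two reactions drawn here belong to one class: read from left to right, each is a Diels-Alder reaction of an azine with an alkyne.

The ethyl member and the hydrogen member differ at one spot: C10 of the alkyne carries an ethyl group in the ethyl member and a hydrogen in the hydrogen member. The azine is the same in both, a tetrazine: a six-membered ring of four nitrogens and two carbons. Around the ring run C3, N2, N8, C7, N9 and N5; C3 carries a methyl group and C7 a hydrogen. The alkyne is butyne with its triple bond at the chain end in the ethyl member, and acetylene in the hydrogen member; C6 carries a hydrogen in both. In both members two bonds form, C3-C10 and C7-C6, and no bond breaks in the drawing. C10-C6 drops to a double bond. C3-N2, C3-N5, C7-N8 and C7-N9 each drop to a single bond, while N2-N8 and N5-N9 each rise to a double bond. The ethyl group thus sits directly on a reacting atom, C10, which gains a bond to the methyl-bearing C3. Each product is a bridged bicycle: C3 and C7 are the bridgeheads, linked by three two-atom bridges, N2 and N8, N5 and N9, C10 and C6, each with a double bond.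

Two barriers that lie 1.0 kcal/mol or less apart count as too close to call; the level B3LYP-D3(BJ)/def2-SVP and the gas phase apply to every barrier here; both kinds of energy rest on the geometries computed at B3LYP-D3(BJ)/def2-SVP, and the harmonic frequencies are computed there too; both members' barriers are counted from the separated molecules; 298.15 K and 1 atm, ideal gas, are the conditions of the free energies; two freely moving molecules have become one body at the saddle point, which trades translation and rotation for vibration, and the free energy counts this trade where the electronic energy does not.

For the ethyl member the barrier in electronic energy is 14.5 kcal/mol, for the hydrogen member it is 14.2 kcal/mol: the two lie 0.3 kcal/mol apart, too close to call.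

In free energy, the ethyl member has a barrier of 29.2 kcal/mol and the hydrogen member one of 27.7 kcal/mol; the hydrogen member's is the lower by 1.5 kcal/mol.

Between electronic energy and free energy the two barriers move by +14.7 kcal/mol (the ethyl member) and +13.5 kcal/mol (the hydrogen member); with its sign, as the hydrogen member's barrier less the ethyl member's, the gap reads -0.3 kcal/mol and then -1.5 kcal/mol: a move of 1.2 kcal/mol.

Over 150 counted pairs, made of 119 reactions of this class, a single barrier moves by a median of 13.5 kcal/mol, the gap of a pair by a median of 1.1 kcal/mol, signs left aside; eight of ten gaps stay within 1.7 kcal/mol; of the 74 pairs with a called gap in electronic energy the order is the same in free energy for 43, the other way round for 1 and too close to call for 30; the class's count takes in this pair too.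

Where a further pair of the class comes in, the gap in free energy is estimated as the gap in electronic energy, plus or minus 1.7 kcal/mol in eight cases of ten; a barrier by itself moves by 13.5 kcal/mol in the median, at least twice as far as a gap (1.1 kcal/mol); the 1.7 kcal/mol comes from the spread of the gaps' moves and says nothing of the error of the harmonic treatment.

This pair's gap moves by 1.2 kcal/mol, within the allowance of 1.7 kcal/mol; and an order that cannot be called in electronic energy is called in free energy: the lower barrier is the hydrogen member's.

How often such an estimate holds was counted on some computed cases of the class; for further cases it may hold less often.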